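Question: in the step below, what sits on and next to the reacting atoms, which bonds change, and how high is the barrier?

Reading `CC(=O)/[CH:1]=[N+:8](\C)[CH2-:5].C[CH:6]=[CH2:9]>>CC(=O)[C@@H:1]1[N:8](C)[CH2:5][C@H:6](C)[CH2:9]1` from the left, an acetyl group and a hydrogen sit on C1, which is double-bonded to N8. N8 bears a methyl group and a formal positive charge, and its third neighbour, C5, is a methylene end with a formal negative charge. In the partner, propene, C6 bears a methyl group and a hydrogen, and C9 is the methylene end of the double bond to C6.

The step drawn here, read from left to right, is a 1,3-dipolar cycloaddition of an azomethine ylide to an alkene.

Two bonds form: C1-C9 forms between the carbon bearing the acetyl group and the methylene end of the alkene, and C5-C6 forms between the methylene end of the ylide and the alkene carbon bearing the methyl group. C9-C6 and C1-N8 each drop to a single bond. New in the product is a five-membered ring of C1, N8, C5, C6 and C9, free of formal charges, in which C1 bears the acetyl group, C6 a methyl group, and C5 and C9 are methylene groups.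

In this class two molecules meet at the saddle point; its barriers here are measured from the separated molecules, at B3LYP-D3(BJ)/def2-SVP, gas phase, on that level's own geometries and harmonic frequencies.

Vibrations keep half a quantum each even at absolute zero: the zero-point energy; its change on the way to the saddle point goes into the barrier.

This step's correction, +1.6 kcal/mol, is the barrier with zero-point energy, 3.9 kcal/mol, less the electronic barrier, 2.3 kcal/mol.

The median of the corrections over 170 counted steps of this class is +1.5 kcal/mol; between +1.1 kcal/mol and +1.9 kcal/mol lie four of five; the step told here lies inside that range.

Add 1.5 kcal/mol to a further step's electronic barrier to estimate its barrier with zero-point energy; of the class's counted steps at least four in five lay within the margin, 0.4 kcal/mol.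

Here: 3.8 kcal/mol by the sum, 3.9 kcal/mol by the calculation: 0.1 kcal/mol apart, inside the margin.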